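Notes to self on the methyl bicyclopentane opening. What the forecaster could see: the drawn structures, the list of bonds that change, the method and the medium. What it could not see: any length, bond order, charge or energy from the calculation.

The structures come before anything else. The reactant is `C1C[C@@:5]2([CH3:1])C[C@@H:3]12`, the product `C1C[C:5](=[CH2:1])C[CH2:3]1`. In the reactant C5 and C3 are the two atoms shared by a three-membered and a four-membered ring, and C5 also bears the methyl group whose carbon is C1. H1 is one of the hydrogens on C1. Between the reactant and the product C5-C3 breaks, C1-H1 breaks and C3-H1 forms. C1-C5 rises to a double bond, drawn in the product as a methylene group outside a five-membered ring. The reacting atoms C1, C5, C3 and H1 make a ring of four atoms at the saddle point.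

Now the forecast, retold briefly. The forecaster reasoned that the bond shared by the two small rings should be the weakest one in the molecule. It pictured the two shared carbons taking on radical or partly charged character as that bond stretched. It reasoned that a methyl hydrogen could then be handed over to the other shared carbon while the double bond developed. On the barrier, the forecaster argued that the shared bond would have to stretch a good deal before the other carbon could accept a hydrogen. It also thought that bending the methyl group toward the acceptor would carry a cost of its own. The barrier was therefore expected to lie somewhat below what plain homolysis of the shared bond would need. On the geometry, the forecaster expected the bond from the methyl carbon to the hydrogen to be stretched only moderately, and it expected the new bond to the hydrogen to remain the longer of the two. With the shared bond pictured as partly broken and the hydrogen thought to sit nearer its donor, the forecaster judged that the transition state would be central.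

The saddle point and the energies at ωB97X-D3/def2-TZVP are those of the data set of Grambow, Pattanaik and Green: enthalpies in the gas phase, each side as the set optimised it. The set checked that the motion of the imaginary mode fits the bonds that change and reports no path followed down from the saddle point. Bond orders (Wiberg, IAO basis) and IAO charges are ours, at B3LYP-D3(BJ)/def2-SVP on the set's geometries, as is any energy named at that level.

Geometry of the saddle point next. For reference, the calculation gives C1-H1 measuring 1.09 Å in the reactant and C5-C3 measuring 1.52 Å. At the saddle point it gives lengths of 1.85 Å for C3-H1 and 1.45 Å for C1-H1 and 1.94 Å for C5-C3 at the transition state. On the two bonds to the hydrogen: C3-H1 at the transition state, 1.85 Å, is longer than C1-H1, 1.45 Å. For reference on the other side, the calculation gives C3-H1 measuring 1.09 Å in the product.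

How far has each bond come? In bond-order terms, C5-C3 has made 74% of its change in bond order at the transition state, and C1-H1 has made 72% of its change in bond order. For the new bond, C3-H1 has made 15% of its change in bond order. On the two breaking bonds: at the transition state, C5-C3 and C1-H1 are about equally far along. Against the new bond: C1-H1 is further along than C3-H1 at the transition state. The fourth bond of the ring shows a bond order of 1.18 for C1-C5 at the transition state. As an overall figure, the three forming and breaking bonds have made 53% of their change in bond order on average.

Charges, worth a line for later. On the hydrogen the calculation gives 0.13 e on H1 in the reactant and 0.29 e on H1 at the transition state. On the accepting carbon it gives -0.13 e on C3 in the reactant and -0.34 e on C3 at the transition state.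

Energies. The calculation gives a barrier above the reactant that comes to 81.7 kcal/mol. For the step as a whole it gives a reaction energy of -22.7 kcal/mol. For the way back it gives a reverse barrier above the product that comes to 104.4 kcal/mol.

Verdicts, item by item. On the breaking bond to the hydrogen: the blind forecast of 1.32 Å for C1-H1 at the transition state came out 0.13 Å too short, which counts as a hit. On the new bond to the hydrogen: the forecast of 1.50 Å for C3-H1 came out 0.35 Å too short. On the position of the saddle point: the blind forecast that the transition state would be central holds: the saddle point is central. On the height of the barrier: the blind forecast of 45.0 kcal/mol for the barrier came out 36.7 kcal/mol too low.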